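`O=C(c1cccc([C:2]#[N+:7][S-:9])c1)C(F)(F)F.Br[C:3]#[CH:8]>>O=C(c1cccc(-[c:2]2[n:7][s:9][cH:8][c:3]2Br)c1)C(F)(F)F`

`O=C(c1cccc([C:2]#[N+:7][S-:9])c1)C(F)(F)F.Cl[C:3]#[CH:8]>>O=C(c1cccc(-[c:2]2[n:7][s:9][cH:8][c:3]2Cl)c1)C(F)(F)F`

The two reactions shown share their class: either one, taken from left to right as drawn, is a 1,3-dipolar cycloaddition of a nitrile sulfide to an alkyne.

The single change between the two structures is the halogen on C3: bromine in the bromo member, chlorine in the chloro member. On the left-hand side of each reaction stand two separate molecules. One is the same in both members: a benzene ring with two substituents meta to each other, a trifluoromethyl ketone and the chain of C2, N7 and S9. C2 is joined to the ring and bound to N7 by a triple bond; N7 bears a formal positive charge and S9, at the end of the chain, a formal negative charge. The other molecule is a small alkyne, with C3 and C8 joined by a triple bond; C8 bears a hydrogen and C3 the halogen. On the right-hand side stands one molecule, with a new five-membered ring of C2, N7, S9, C8 and C3. It has two bonds that the left-hand side lacks: C2-C3 and S9-C8. No pair of bonded atoms is parted. The bonds C2-N7 and C3-C8, triple on the left, are ring bonds on the right, and the formal charges on N7 and S9 are gone. The halogen sits directly on C3, an atom whose bonds change, on both sides: at one end of the triple bond on the left, and on the ring between C2 and C8 on the right.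

Lower means further towards the negative; at 1.0 kcal/mol or less apart, two reaction energies are too close to call; either member's reaction energy is a difference between the separate, relaxed molecules of the two sides: right-hand side less left-hand side; the four reaction energies are electronic energies, computed for the gas phase; the same structures, those optimised at B3LYP-D3(BJ)/def2-SVP, are used at both levels.

The bromo member's reaction energy at B3LYP/def2-SVP amounts to -76.3 kcal/mol, the chloro member's to -77.5 kcal/mol: a difference of 1.2 kcal/mol, and the chloro member lies lower.

At B3LYP-D3(BJ)/def2-SVP, -85.4 kcal/mol is computed as the reaction energy of the bromo member, -86.0 kcal/mol as that of the chloro member; the two differ by 0.6 kcal/mol: too close to call.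

Subtracting the bromo member's reaction energy from the chloro member's gives the energy of a formal exchange: the chloro member's reaction forwards, the bromo member's backwards.

Putting B3LYP-D3(BJ)/def2-SVP in place of B3LYP/def2-SVP shifts the bromo member's reaction energy by -9.1 kcal/mol and the chloro member's by -8.5 kcal/mol; the difference reads -1.2 kcal/mol at B3LYP/def2-SVP and -0.6 kcal/mol at B3LYP-D3(BJ)/def2-SVP and so changes by 0.6 kcal/mol.

The count for this class covers 363 pairs built from 281 reactions: one reaction energy shifts by 8.2 kcal/mol and a pair's difference by 0.3 kcal/mol (median sizes); in eight pairs out of ten the difference changes by 0.9 kcal/mol at most; ranking is possible at B3LYP/def2-SVP for 216 pairs: at B3LYP-D3(BJ)/def2-SVP the ranking comes out the same in 176, opposite in none, too close to call in 40; this pair was itself counted.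

For one more pair from the class, take the difference as it stands at B3LYP/def2-SVP and use that value at B3LYP-D3(BJ)/def2-SVP: eight pairs out of ten stay within 0.9 kcal/mol; in 176 of the 216 ranked pairs the lower member stays the same; one reaction energy alone shifts by 8.2 kcal/mol in the median, at least double the 0.3 kcal/mol of a difference; the 0.9 kcal/mol reflects how the differences scatter, not how accurate either level is.

The rule, applied to this pair, misses by 0.6 kcal/mol, within the 0.9 kcal/mol allowed; the ranking that can be given at B3LYP/def2-SVP, with the chloro member lower, is too close to call at B3LYP-D3(BJ)/def2-SVP.

How often such an estimate holds was counted on some computed cases of the class; for further cases it may hold less often.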